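The dipole `C=[N+]1CCC(=O)[N-]1` is a five-membered ring that carries an exocyclic methylene group. In the labelled form `O=C1CC[N+:2](=[CH2:8])[N-:5]1`, N2 bears the positive charge and the methylene carbon C8, while the negative N5 is bonded to N2 and to the ring carbonyl carbon. Its partner, `Brc1ccc([C:1]#[CH:3])cc1`, is a terminal alkyne in which C3 bears a hydrogen atom and C1 bears a 4-bromophenyl ring. The second member of the pair replaces that ring with pentafluorophenyl, as in `Fc1c(F)c(F)c([C:1]#[CH:3])c(F)c1F`, and keeps the same dipole. The reaction as drawn, `O=C1CC[N+:2](=[CH2:8])[N-:5]1.Brc1ccc([C:1]#[CH:3])cc1>>O=C1CC[N:2]2[CH2:8][CH:3]=[C:1](c3ccc(Br)cc3)[N:5]12`, forms C8-C3 and N5-C1, and C8-N2 drops to a single bond while C1-C3 drops from a triple to a double bond. The varied group stands directly on C1, an atom that gains a bond in N5-C1; its neighbour C3 gains a bond in C8-C3.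

The forecaster pictured the dipole donating into the empty orbital of the alkyne. Five fluorines should pull strongly on the ring and should lower that orbital. The forecaster reasoned that C1 would become more electron-poor and that the developing N5-C1 bond would gain strength. The forecaster expected the pentafluorophenyl member to have the lower barrier, and it guessed a size for the gap between the two.

Here the level is ωB97M-V/def2-TZVP//B3LYP-D3(BJ)/def2-SVP in the gas phase, energies are told in electronic energy and a barrier is measured from the separated molecules, save where something else is named. The blind forecast that the pentafluorophenyl member would have the lower barrier holds: the barrier in electronic energy above the separated molecules at ωB97M-V/def2-TZVP//B3LYP-D3(BJ)/def2-SVP in the gas phase for the pentafluorophenyl member, 4.8 kcal/mol, is lower than that for the 4-bromophenyl member, 8.9 kcal/mol. The gap itself: the blind forecast of 2.5 kcal/mol for the gap by which the pentafluorophenyl member would lie below the other, both barriers taken in electronic energy above the separated molecules at ωB97M-V/def2-TZVP//B3LYP-D3(BJ)/def2-SVP in the gas phase, came out 1.6 kcal/mol too small, which counts as a hit. The barrier in electronic energy above the separated molecules at ωB97M-V/def2-TZVP//B3LYP-D3(BJ)/def2-SVP in the gas phase of the 4-bromophenyl member lies 4.1 kcal/mol above that of the pentafluorophenyl member.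

What do the two transition states look like? They can be taken bond by bond, and by bond order is meant the Wiberg bond order in the IAO basis, at B3LYP-D3(BJ)/def2-SVP. The question at C1 concerns N5-C1, and its partner bond C8-C3 stands beside it. In the calculation, at the transition state of the pentafluorophenyl member, N5-C1 is less advanced than C8-C3, and C8-C3 is further along than N5-C1 at the transition state of the 4-bromophenyl member. The two members are about the same in the mean share of their change in bond order that the two forming bonds have made, the share of its change in bond order that C8-C3 has made and the share of its change in bond order that N5-C1 has made, all at the transition state. The transition state is early in both members. For how evenly the two forming bonds change, the computed structures show a synchronicity of 0.60 at the transition state of the 4-bromophenyl member beside a synchronicity of 0.55 at the transition state of the pentafluorophenyl member.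

The products are `O=C1CCN2CC=C(c3ccc(Br)cc3)N12` and `O=C1CCN2CC=C(c3c(F)c(F)c(F)c(F)c3F)N12`, and for the whole step, the reaction energy in electronic energy between the separate, relaxed molecules of the two sides at ωB97M-V/def2-TZVP//B3LYP-D3(BJ)/def2-SVP in the gas phase for the pentafluorophenyl member, -59.0 kcal/mol, and that for the 4-bromophenyl member, -58.2 kcal/mol, are about the same. One comparison remains, taken from the geometry optimisation itself: the barrier in electronic energy above the separated molecules at B3LYP-D3(BJ)/def2-SVP in the gas phase for the 4-bromophenyl member, 3.0 kcal/mol, is higher than that for the pentafluorophenyl member, -1.8 kcal/mol.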